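In `C=C/C=C/[c:3]1o[cH:5][cH:2][cH:6]1.O=C1C=CC(=O)[CH:4]=[C:9]1Br>>C=C/C=C/[C@:3]12O[C@H:5]([CH:2]=[CH:6]1)[C@:9]1(Br)C(=O)C=CC(=O)[C@H:4]21` you have to make C3-C4 and C5-C9, and nothing has to break outright. Then C3-C6 drops to a single bond, C2-C5 drops to a single bond, C4-C9 drops to a single bond, and C6-C2 rises to a double bond. Look at what sits on those atoms: C3 carries the open chain with its two double bonds, C9 carries the bromine, and the ring oxygen ends up as a bridge between C3 and C5.

As drawn, from left to right, this step is a Diels-Alder reaction.

The saddle point of this step is endo, and its reacting atoms form a ring of six atoms. How high is that saddle point? And once you hold a number, what kind of energy is it, and where does the count begin?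

We need a convention for a start: unless the sentence names something else, read every energy as electronic energy at ωB97M-V/def2-TZVP on geometries from B3LYP-D3(BJ)/def2-SVP in the gas phase and every barrier as measured from the separated molecules. On that footing the calculation gives a barrier of 16.5 kcal/mol at ωB97M-V/def2-TZVP//B3LYP-D3(BJ)/def2-SVP in the gas phase, in electronic energy, above the separated molecules. Is that the barrier? It is one correct number among several for the same saddle point, so let us walk through the others.

Bring in the vibrations and you reach a barrier of 17.1 kcal/mol at ωB97M-V/def2-TZVP//B3LYP-D3(BJ)/def2-SVP in the gas phase, in electronic energy with zero-point energy, above the separated molecules. The next stop is a barrier of 16.7 kcal/mol at ωB97M-V/def2-TZVP//B3LYP-D3(BJ)/def2-SVP in the gas phase, in enthalpy, above the separated molecules. Now go on to free energy, where you find a barrier of 31.3 kcal/mol at ωB97M-V/def2-TZVP//B3LYP-D3(BJ)/def2-SVP in the gas phase, in free energy (harmonic, 1 atm), above the separated molecules.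

What about the soft vibrations? The treatment after Grimme gives each vibration an entropy between that of a harmonic oscillator and that of a free rotor, nearer the rotor the softer the vibration, while zero-point energy and enthalpy stay harmonic. That treatment yields a barrier of 32.1 kcal/mol at ωB97M-V/def2-TZVP//B3LYP-D3(BJ)/def2-SVP in the gas phase, in free energy (low modes after Grimme, 1 atm), above the separated molecules.

And the standard state? The harmonic treatment then comes to a barrier of 29.4 kcal/mol at ωB97M-V/def2-TZVP//B3LYP-D3(BJ)/def2-SVP in the gas phase, in free energy (harmonic, 1 M), above the separated molecules. The treatment after Grimme comes to a barrier of 30.2 kcal/mol at ωB97M-V/def2-TZVP//B3LYP-D3(BJ)/def2-SVP in the gas phase, in free energy (low modes after Grimme, 1 M), above the separated molecules.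

Where does the count begin? A second starting point brings a barrier of 24.4 kcal/mol at ωB97M-V/def2-TZVP//B3LYP-D3(BJ)/def2-SVP in the gas phase, in electronic energy, above the complex of the two partners. The same zero carries a barrier of 25.6 kcal/mol at ωB97M-V/def2-TZVP//B3LYP-D3(BJ)/def2-SVP in the gas phase, in free energy (low modes after Grimme, 1 atm), above the complex of the two partners.

How far apart do the two zeros lie? Counted from the complex of the two partners the barrier in electronic energy at B3LYP-D3(BJ)/def2-SVP in the gas phase is 10.9 kcal/mol higher than counted from the separated molecules. Keep basis-set superposition in mind: with a double-zeta basis, partners that sit close use each other's basis functions, so the complex and the saddle point both come out a few kcal/mol too low relative to the separated molecules.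

Where does the step lead? The path has a reaction energy of 12.3 kcal/mol at B3LYP-D3(BJ)/def2-SVP in the gas phase, in electronic energy, between the minima at the two ends of the path. The same path also has a reaction energy of 1.0 kcal/mol at ωB97M-V/def2-TZVP//B3LYP-D3(BJ)/def2-SVP in the gas phase, in electronic energy, between the minima at the two ends of the path.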